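Which bonds change in this sulfoxide, and what sits on the atoms that react?

Read the groups off the structures as drawn: `C[S@@:3]([CH2:9][C:5](c1cccc(F)c1)=[CH2:2])=[O:1]>>C[S:3][O:1][CH2:2][C:5](c1cccc(F)c1)=[CH2:9]`.

The step drawn here, read from left to right, is a [2,3]-sigmatropic rearrangement of an allylic sulfoxide or selenoxide (the Mislow-Evans type).

Sulfur S3 in the reactant carries a methyl group, the oxygen O1 and the methylene carbon C9. C9 is bonded to C5, the middle carbon of the allyl chain. C5 bears a phenyl ring with fluorine in the meta position, and its double bond runs to C2, a terminal methylene carbon. The oxygen O1 is the atom that reaches the far end of this chain. The new bond C2-O1 forms, and C9-S3 breaks. C5-C9 rises to a double bond, C2-C5 drops to a single bond, and S3-O1 drops to a single bond. At the saddle point, the reacting atoms form a ring of five atoms. The product is a sulfenate ester: O1 links S3 to C2, and C9 is now the terminal methylene carbon. S3 is a stereocentre in the reactant as drawn, and in the product it has only two neighbours.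

The geometries are those optimised in the gas phase, and a solvent model enters by single-point energies on them; every barrier here is an electronic energy at B3LYP-D3(BJ)/def2-SVP; every barrier is taken from the reactant at its lowest located minimum.

For this step a barrier of 12.2 kcal/mol in the gas phase stands beside one of 14.0 kcal/mol in a conductor-like polarizable continuum model of toluene: a change of +1.8 kcal/mol.

Among the steps counted for the class, 157 in all, the median of the shifts is +1.5 kcal/mol, and +1.0 kcal/mol to +1.8 kcal/mol is the span of eight in ten; this step is one of the counted; it lies at the upper edge of that span.

When a further step of the class is taken up, its barrier in the gas phase plus 1.5 kcal/mol stands for the one in the conductor-like model of toluene, plus or minus 0.5 kcal/mol, the span's greatest distance from the median; the margin is as wide as the shift scatters in the class and says nothing of a model's accuracy.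

On the present step 12.2 kcal/mol plus 1.5 kcal/mol comes out at 13.7 kcal/mol; computed in the conductor-like model of toluene, the barrier is 14.0 kcal/mol; the gap, 0.3 kcal/mol, lies inside the margin; with nothing added the gap would be 1.8 kcal/mol. With the geometries unchanged, a better level, ωB97M-V/def2-TZVP, gives this step a gas-phase barrier of 24.9 kcal/mol.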